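A: On seeing `[H]/[N:2]=[C:7](\NC)[CH:8]=O` beside `C[NH+]=[C-:7][NH:2][CH:8]=O`, the forecaster thought of a shift of the formyl group from carbon to the neighbouring nitrogen. As drawn, C8 is bonded to C7 in the reactant and to N2 in the product.

B: So N2-C8 forms and C7-C8 breaks. What is left at C7 in the product?

A: As drawn, C7 carries a formal negative charge and stands between two nitrogens, one of them a formally positive nitrogen that bears the methyl group. The forecaster pictured this as a divalent carbon flanked by two nitrogens.

B: And how did it argue toward a barrier?

A: The forecaster reasoned that the reactant has an intact carbon-nitrogen double bond in conjugation with the carbonyl group. It reasoned that the acylated nitrogen of the product would donate poorly to C7, so the product should lie high above the reactant. For the back reaction the forecaster expected a moderate barrier, because the formyl group should migrate readily. The forward barrier was expected to be the one stacked upon the other.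

B: Then the look of the saddle point would hang on that energy difference?

A: Yes. The forecaster argued that a strongly endothermic step should have a late transition state. It expected C7-C8 to be substantially stretched there. It expected N2-C8 to be the more advanced of the two, though longer than an amide bond would be.

B: And the shape?

A: The forecaster pictured C8 bridging C7 and N2, so that the three atoms would make a tight triangle that should keep both distances short.

B: Enough of the expectation. Say what the numbers rest on.

The saddle point and the energies at ωB97X-D3/def2-TZVP are those of the data set of Grambow, Pattanaik and Green: electronic energies in the gas phase, each side as the set optimised it. The set checked that the motion of the imaginary mode fits the bonds that change and reports no path followed down from the saddle point. Bond orders (Wiberg, IAO basis) and IAO charges are ours, at B3LYP-D3(BJ)/def2-SVP on the set's geometries, as is any energy named at that level.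

A: Geometry comes before energy. The reacting atoms form a ring of three atoms at the saddle point, and the vibrational analysis has a single imaginary frequency of 353i cm-1.

B: The forming bond, then.

A: The optimised saddle point has N2-C8 measuring 1.57 Å at the transition state, to be set beside N2-C8 measuring 1.38 Å in the product. On that distance: the blind forecast of 1.65 Å for N2-C8 at the transition state is 0.08 Å longer than the calculated value and counts as a hit.

B: Now the breaking bond.

A: The calculation finds C7-C8 measuring 1.51 Å in the reactant and C7-C8 measuring 1.64 Å at the transition state. The forecast of 1.95 Å for C7-C8 is 0.31 Å longer than the calculated value.

B: Lengths are one measure. What do the bond orders say of the triangle?

A: Its three sides carry an N2-C8 bond order of 0.68, a C7-C8 bond order of 0.66 and a C7-N2 bond order of 1.40.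

B: How far has each changing bond come, as a share of its own change?

A: In those terms N2-C8 stands at 60% of its change in bond order, and C7-C8 stands at 32% of its change in bond order. At the transition state, C7-C8 is less advanced than N2-C8.

B: And the two averaged?

A: The two forming and breaking bonds have made 46% of their change in bond order on average at the transition state, and the analysis assigns a synchronicity of 0.69 at the transition state. As for where the saddle point stands between the two sides, the blind forecast that the transition state would be late does not hold: the transition state is central.

B: Do the charges on the three atoms differ between reactant and saddle point?

A: For the nitrogen the analysis has N2 with a charge of -0.50 e in the reactant and N2 with a charge of -0.37 e at the transition state. For the carbon that gives up the formyl group it has C7 with a charge of 0.20 e in the reactant and C7 with a charge of 0.10 e at the transition state. The formyl carbon appears as C8 with a charge of 0.25 e in the reactant and C8 with a charge of 0.27 e at the transition state.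

B: Now the energies. How do the two sides compare?

A: Between reactant and product the calculation gives a 15.2 kcal/mol reaction energy.

B: And the way back?

A: The back reaction faces a 33.5 kcal/mol reverse barrier above the product.

B: That leaves the forward climb.

A: For the forward step the computed result is a barrier above the reactant that comes to 48.7 kcal/mol. Against this figure, the blind forecast of 70.0 kcal/mol for the barrier lies 21.3 kcal/mol over the calculated value.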